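`CC(C)(C)O[C@@H:8]1[C:6](=O)[CH:9]=[C:7]1C(F)(F)F`

The drawn reactant holds a four-membered carbon ring with one ring double bond and one ketone carbonyl. C8 is the only saturated ring carbon. It carries a tert-butoxy group and one hydrogen, and it sits between the carbonyl carbon C6 and C7. C7 carries the trifluoromethyl group and shares the ring double bond with C9, and C9 bears one hydrogen and closes the ring to C6. The whole change is `CC(C)(C)O[C@@H:8]1[C:6](=O)[CH:9]=[C:7]1C(F)(F)F>>CC(C)(C)O/[CH:8]=[C:7](\C(F)(F)F)[CH:9]=[C:6]=O`. As drawn, from left to right, this step is an electrocyclic ring opening of a cyclobutenone to a vinylketene.

Comparing the two sides, C6-C8 breaks. C7-C8 rises to a double bond, C9-C7 drops to a single bond and C6-C9 rises to a double bond. The tert-butoxy group stays on C8 and the trifluoromethyl group stays on C7. On the right the chain runs from C8 through C7 and C9 to C6, which ends in the ketene oxygen. No atom leaves the molecule, so the two sides are isomers.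

From these structures the forecaster reasoned that the tert-butoxy group would act as a strong donor on the carbon whose bond would break. The oxygen lone pair should feed into the developing p orbital on C8 and should help the transition state. The forecaster pictured the alkoxy group rotating outward, away from the breaking bond. It judged this to be the low-energy sense of rotation for a donor. That rotation should bring the barrier below the one expected for the unsubstituted ring. The trifluoromethyl group on C7 was thought to offset this help only slightly. The forecaster inferred a definite barrier height from these effects.

The forecaster argued that C6-C8 would have to stretch considerably before a twist could develop. It reasoned that the product would not lie strongly below the reactant. The transition state should therefore sit roughly midway, neither early nor late. The forecaster assumed no intermediate on the way. A single transition state should then carry the whole change in one concerted stage.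

The path itself runs from the closed ring at the reactant end to the open chain at the product end. The level is B3LYP-D3(BJ)/def2-SVP in the gas phase and the energies are given in electronic energy, unless something else is named; a barrier is counted from the minimum at the reactant end of the path. By bond order is meant the Wiberg bond order in the IAO basis, by charge the IAO charge. The atoms to watch are C6 and C8. 1% into the stretch of the path in which the bonds change, the electronic energy at B3LYP-D3(BJ)/def2-SVP in the gas phase stands at 6.7 kcal/mol above the minimum at the reactant end of the path; C6-C8 is 1.65 Å long (bond order 0.83).

Where along the way is the top of the climb? The transition state lies at 55% of the stretch of the path in which the bonds change. How high does the energy stand at that saddle point? The climb comes out as a 19.4 kcal/mol barrier in electronic energy above the minimum at the reactant end of the path at B3LYP-D3(BJ)/def2-SVP in the gas phase. Beside it stands a 23.3 kcal/mol barrier in electronic energy above the minimum at the reactant end of the path at ωB97M-V/def2-TZVP//B3LYP-D3(BJ)/def2-SVP in the gas phase. On the height of the climb: the blind forecast of 24.0 kcal/mol for the barrier in electronic energy above the minimum at the reactant end of the path at B3LYP-D3(BJ)/def2-SVP in the gas phase lies 4.6 kcal/mol over the calculated value.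

A further marker comes from the breaking bond itself. C6-C8 is half changed at 53% of the stretch of the path in which the bonds change. As for the place of the saddle point, the blind forecast that the transition state would be central holds: judged by how far the bond changes have come, the transition state is central.

The next place to look lies beyond the saddle point, on the way toward the open chain. Again the atoms to watch are C6 and C8. 74% into the stretch of the path in which the bonds change, the electronic energy at B3LYP-D3(BJ)/def2-SVP in the gas phase stands at 13.7 kcal/mol above the minimum at the reactant end of the path; C6-C8 is 2.26 Å long (bond order 0.19). At 74% of that stretch the path is not yet at its end: the energy there lies 22.0 kcal/mol above the minimum at the product end of the path. The step has a reaction energy in electronic energy between the minima at the two ends of the path at B3LYP-D3(BJ)/def2-SVP in the gas phase that comes to -8.3 kcal/mol. The blind forecast that the path would run in one stage holds: the path has a single stage.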